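`Fc1c(F)c(F)c([C:6]2=[CH:5][CH2:3]S[CH2:8]2)c(F)c1F`

Two methylene carbons, C3 and C8, flank the sulfur of the ring, and they carry the hydrogens named H3 and H8. C5 is bonded to C3, C6 is bonded to C8, and C5 and C6 share the ring double bond. The pentafluorophenyl group sits on C6, next to C8 and one atom removed from C3. The step runs `Fc1c(F)c(F)c([C:6]2=[CH:5][CH2:3]S[CH2:8]2)c(F)c1F>>Fc1c(F)c(F)c(-[c:6]2[cH:5][cH:3]s[cH:8]2)c(F)c1F.[H][H]`. As drawn, from left to right, this step is a loss of dihydrogen from a five-membered ring (a 1,4-elimination across the ring). The drawing fixes the bonds to follow: H3-H8 forms, and H3-C3 and C8-H8 break.

The forecaster reasoned that H3, C3, C5, C6, C8 and H8 form a cyclic array for electrons to shift through in a single sense; one transition state and no intermediate would then be expected. The forecaster argued that the barrier should come from stretching a carbon-hydrogen bond before the forming bond gives much back. The electron-poor pentafluorophenyl group should polarize the transition state slightly. The forecaster inferred that H8 on the nearer carbon C8 would leave somewhat ahead of H3 on C3. The forecaster reasoned that the electronic energies of the two sides should lie close; it concluded that the transition state would sit near the middle of the path.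

For the path itself, here the level is B3LYP-D3(BJ)/def2-SVP in the gas phase, energies are told in electronic energy and a barrier is measured from the minimum at the reactant end of the path, save where something else is named. By bond order is meant the Wiberg bond order in the IAO basis. The atoms to watch are H3 and H8, with C3 and C8 as their partners. 2% into the stretch of the path in which the bonds change, the electronic energy at B3LYP-D3(BJ)/def2-SVP in the gas phase stands at 29.6 kcal/mol above the minimum at the reactant end of the path; H3-H8 is 1.58 Å long (bond order 0.04), H3-C3 is 1.20 Å long (0.87), C8-H8 is 1.18 Å long (0.88).

Where does the transition state lie? 36% of the stretch of the path in which the bonds change lies before the transition state. For the position of the saddle point, the blind forecast that the transition state would be central holds: early or late is judged here by the bond orders: on average the three forming and breaking bonds have come 49% of their way at the transition state (early under 40%, late over 60%), which makes it central; the place on the way, in per cent of the stretch, is a second measure.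

Do H3-C3 and C8-H8 change one after the other? The blind forecast that C8-H8 would change before H3-C3 along the path does not hold: along the path H3-C3 and C8-H8 change together. H3-C3 has made half of its change by 35% of the stretch of the path in which the bonds change, and C8-H8 has made half of its change by 36% of that stretch. At the saddle point itself, H3-C3 and C8-H8 are about equally far along at the transition state.

How many stages does the path have? The blind forecast that the path would run in one stage holds: the path has a single stage.

How high does the path climb? The climb comes out as a 62.4 kcal/mol barrier above the minimum at the reactant end of the path, in electronic energy at ωB97M-V/def2-TZVP//B3LYP-D3(BJ)/def2-SVP in the gas phase. Beside it stands a 59.1 kcal/mol barrier above the minimum at the reactant end of the path, in electronic energy at B3LYP-D3(BJ)/def2-SVP in the gas phase. The blind forecast of 43.0 kcal/mol for the barrier in electronic energy above the minimum at the reactant end of the path at B3LYP-D3(BJ)/def2-SVP in the gas phase was 16.1 kcal/mol too low.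

Beyond the saddle point, the bond to look at is H3-H8. 99% into the stretch of the path in which the bonds change, the electronic energy at B3LYP-D3(BJ)/def2-SVP in the gas phase stands at 33.4 kcal/mol above the minimum at the reactant end of the path; H3-H8 is 0.77 Å long (bond order 0.93), H3-C3 is 2.16 Å long (0.04), C8-H8 is 2.13 Å long (0.05). At 99% of that stretch the path is not yet at its end: the energy there lies 20.0 kcal/mol above the minimum at the product end of the path. The step comes with a reaction energy of 13.4 kcal/mol between the minima at the two ends of the path, in electronic energy at B3LYP-D3(BJ)/def2-SVP in the gas phase. At this level, the two sides lie further apart in energy than the forecaster guessed, with the product side higher.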